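`O=[C:3]=[C:7](F)F.CO[C:5]#[CH:4]`

One group separates the two reactions: the alkyne carbon C5 bears a methoxy group in `C#COC` and a tert-butyl group in `C#CC(C)(C)C`. Everything else is shared, including the partner `O=[C:3]=[C:7](F)F`, in which C3 is the carbonyl carbon and C7 carries the two fluorines. The methoxy member is drawn as `O=[C:3]=[C:7](F)F.CO[C:5]#[CH:4]>>CO[C:5]1=[CH:4][C:3](=O)[C:7]1(F)F`, and the tert-butyl member carries the same labels. Each product holds a four-membered ring. Two bonds form on the way there: C7-C5 joins the partner to the carbon that bears the group, and C3-C4 joins it to the terminal carbon of the alkyne. The varied group sits directly on an atom that gains a bond.

What does the exchange of this group do to the barrier, and what differs at the transition state? For the energies that follow, barriers are counted from the separated molecules; unless something else is named they are given in electronic energy, in the gas phase, at ωB97M-V/def2-TZVP//B3LYP-D3(BJ)/def2-SVP. In the calculation, from the methoxy member to the tert-butyl member the barrier in electronic energy above the separated molecules at ωB97M-V/def2-TZVP//B3LYP-D3(BJ)/def2-SVP in the gas phase goes up by 1.7 kcal/mol, from 2.9 kcal/mol to 4.6 kcal/mol.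

Turning to the two transition states, the bond orders are of Wiberg's kind, in the IAO basis and the charges are IAO charges, at B3LYP-D3(BJ)/def2-SVP. The transition state is early in both members. Has C7-C5, the bond that reaches the carbon bearing the group, come further in either member than C3-C4? At the transition state of the methoxy member, C7-C5 is less advanced than C3-C4, and at the transition state of the tert-butyl member, C7-C5 is less advanced than C3-C4. How much of their change in bond order have the forming bonds made by this point? The mean share of their change in bond order that the two forming bonds have made at the transition state of the methoxy member, 14%, is smaller than that at the transition state of the tert-butyl member, 20%. How evenly do the two bonds change in each member? The synchronicity at the transition state of the methoxy member, 0.20, is smaller than that at the transition state of the tert-butyl member, 0.38.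

Where does the step end? For the ring products, the reaction energy in electronic energy between the separate, relaxed molecules of the two sides at ωB97M-V/def2-TZVP//B3LYP-D3(BJ)/def2-SVP in the gas phase for the methoxy member, -86.1 kcal/mol, is lower than that for the tert-butyl member, -74.8 kcal/mol. Beside the barriers already given stands a second pair: the barrier in electronic energy above the separated molecules at B3LYP-D3(BJ)/def2-SVP in the gas phase for the methoxy member, -2.3 kcal/mol, is lower than that for the tert-butyl member, 0.0 kcal/mol.

The charges on the reacting atoms remain, each taken at the transition state. The carbon C7 shows a charge of 0.34 e on C7 at the transition state of the methoxy member, beside a charge of 0.36 e on C7 at the transition state of the tert-butyl member. For C3, the charge on C3 at the transition state of the methoxy member, 0.28 e, and that at the transition state of the tert-butyl member, 0.27 e, are about the same. At C5, the atom that carries the varied group, the charge on C5 at the transition state of the tert-butyl member, 0.08 e, is more negative than that at the transition state of the methoxy member, 0.24 e. At its neighbour in the alkyne, the charge on C4 at the transition state of the tert-butyl member, -0.19 e, is more positive than that at the transition state of the methoxy member, -0.28 e.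

Does the charge on C4 go along with the barrier in this pair? In this pair the lower barrier in electronic energy above the separated molecules at ωB97M-V/def2-TZVP//B3LYP-D3(BJ)/def2-SVP in the gas phase goes with the more negative charge on C4 at the transition state.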